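Before any calculation, a forecaster saw the structures, the bonds that change, the level, the medium and the question asked, and it saw no number of the calculation. The reaction as drawn is `N#Cc1ccc([N:9]=[N+:7]=[N-:8])cc1.O=C(C(F)(F)F)[CH:5]=[CH2:4]>>N#Cc1ccc([N:9]2[N:7]=[N:8][CH2:4][C@@H:5]2C(=O)C(F)(F)F)cc1`. As drawn, from left to right, this step is a 1,3-dipolar cycloaddition of an azide to an alkene. Partner A is `N#Cc1ccc([N:9]=[N+:7]=[N-:8])cc1`, which bears N7, N8 and N9, and partner B is `[CH2:4]=[CH:5]C(=O)C(F)(F)F`, which bears C4 and C5. In partner A the aryl ring bears the cyano group and the azide, with N9 bonded to the ring, N7 in the middle of the chain and N8 at its end. In partner B, C4 is the methylene end of the double bond C5-C4, and C5 carries the trifluoromethyl ketone. Two bonds form, N9-C5 and N8-C4, and a ring of five atoms closes. C5-C4 drops to a single bond, and N9-N7 drops to a single bond.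

The forecaster reasoned that the trifluoromethyl ketone would withdraw density from the vinyl group and leave the alkene strongly electron-poor. It reasoned that the azide would donate into the empty orbital of the alkene, and that this orbital would be largest on C4. The forecaster mistakenly judged that N8 would carry the most electron density in the azide, whose more electron-rich end is in fact the substituted nitrogen, N9. On the forecaster's reasoning, N8-C4 should then be the shorter of the two forming bonds at the transition state, and N9-C5 should stay long. The forecaster reasoned that the cyano group would make the azide a poorer donor and the pairing somewhat mismatched. It reasoned that the strength of the ketone as an acceptor would offset part of that mismatch. The forecaster expected both new bonds to stay well above their final lengths, and it expected an early transition state. The forecaster inferred a value for the barrier and a distance for each of the two forming bonds.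

The calculation locates the transition state, with a single imaginary frequency of 414i cm-1. The optimised structure has an N8-C4 distance of 1.95 Å at the transition state. The forecast of 2.12 Å for N8-C4 turned out 0.17 Å too long. The other forming bond comes with an N9-C5 distance of 2.21 Å. The forecast of 2.38 Å for N9-C5 turned out 0.17 Å too long. The path ends in the closed ring, with an N8-C4 distance of 1.48 Å at the product end of the path and an N9-C5 distance of 1.46 Å.

How far have the bonds come at this point? By bond order is meant the Wiberg bond order in the IAO basis, by charge the IAO charge, at B3LYP-D3(BJ)/def2-SVP. The two new bonds appear as N8-C4 with a bond order of 0.48 at the transition state and N9-C5 with a bond order of 0.29. Within the azide chain and the alkene stand N9-N7 with a bond order of 1.40, N7-N8 with a bond order of 2.05 and C5-C4 with a bond order of 1.43. N8-C4 has made 48% of its change in bond order, and N9-C5 has made 30% of its change in bond order. The two forming bonds have made 39% of their change in bond order on average. The blind forecast that the transition state would be early holds: this is an early transition state.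

There remain the energies. Unless something else is named, barriers are counted from the separated molecules and given in electronic energy, in the gas phase, at ωB97M-V/def2-TZVP//B3LYP-D3(BJ)/def2-SVP. Over the whole step the calculation has a -27.1 kcal/mol reaction energy in electronic energy between the separate, relaxed molecules of the two sides at ωB97M-V/def2-TZVP//B3LYP-D3(BJ)/def2-SVP in the gas phase. The energy of the transition state divides into the cost of distorting each partner and the interaction between them. The 23.4 kcal/mol of electronic energy to distort partner A, the 8.4 kcal/mol of electronic energy to distort partner B and the electronic interaction energy of -22.1 kcal/mol between them add up to the barrier of 9.7 kcal/mol in electronic energy above the separated molecules at B3LYP-D3(BJ)/def2-SVP in the gas phase. For the climb to the transition state, the calculation gives a 17.0 kcal/mol barrier in electronic energy above the separated molecules at ωB97M-V/def2-TZVP//B3LYP-D3(BJ)/def2-SVP in the gas phase. The blind forecast of 17.5 kcal/mol for the barrier in electronic energy above the separated molecules at ωB97M-V/def2-TZVP//B3LYP-D3(BJ)/def2-SVP in the gas phase turned out 0.5 kcal/mol too high, which counts as a hit.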